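`o1[cH:1][cH:7][cH:8][cH:3]1.O=C[CH:4]=[CH2:6]`

What happens to the barrier of this cycloaddition with furan when the formyl group on C4 is replaced by a methylcarbamoyl group?

Let us start from the drawing, before any energy. The formyl member, as drawn, is `o1[cH:1][cH:7][cH:8][cH:3]1.O=C[CH:4]=[CH2:6]>>O=C[C@@H:4]1[C@@H:3]2O[C@@H:1]([CH:7]=[CH:8]2)[CH2:6]1`. The diene is furan, `[cH:8]1[cH:7][cH:1]o[cH:3]1`, and the dienophile is `[CH2:6]=[CH:4]C=O`. Furan offers C1 and C3, the two carbons joined to its oxygen, and the alkene offers its methylene end C6 and its substituted carbon C4. Two bonds form, C1-C6 and C3-C4, and the oxygen-bridged ring system of `O=C[C@H:4]1[CH2:6][C@@H:1]2[CH:7]=[CH:8][C@H:3]1O2` closes. Within the old furan ring, C7-C8 rises to a double bond, while C1-C7 and C8-C3 each drop to a single bond. C6-C4 drops to a single bond as well.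

The other member keeps furan and changes one group. Its dienophile is `[CH2:6]=[CH:4]C(=O)NC`, in which a methylcarbamoyl group takes the place of the formyl group. That group stands directly on C4, an atom that gains a new bond. In the formyl group the carbonyl carbon carries a hydrogen; in the methylcarbamoyl group it carries a nitrogen bearing a methyl group and a hydrogen.

From these structures alone, one would expect the pull of the dienophile on the electrons of furan to govern the barrier. The forecaster reasoned that the formyl group would be a strong acceptor with no donor feeding its carbonyl carbon. The forecaster argued that the lone pair on nitrogen would feed the carbonyl of the other group and weaken its pull. The methylcarbamoyl group should also add a cost near C3-C4 that the formyl hydrogen would not have. The forecaster expected the formyl member to have the lower barrier. The forecaster guessed a figure for the gap as well.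

The level is ωB97M-V/def2-TZVP//B3LYP-D3(BJ)/def2-SVP in the gas phase, the energies are given in electronic energy and a barrier is counted from the separated molecules, unless something else is named. The members are compared by their exo transition states, and the endo ones are left out. The blind forecast that the formyl member would have the lower barrier holds: the barrier in electronic energy above the separated molecules at ωB97M-V/def2-TZVP//B3LYP-D3(BJ)/def2-SVP in the gas phase for the formyl member, 19.4 kcal/mol, is lower than that for the methylcarbamoyl member, 20.5 kcal/mol. As to the size of the gap, the blind forecast of 3.5 kcal/mol for the gap by which the formyl member would lie below the other, both barriers taken in electronic energy above the separated molecules at ωB97M-V/def2-TZVP//B3LYP-D3(BJ)/def2-SVP in the gas phase, came out 2.4 kcal/mol too large. With the methylcarbamoyl group on C4, the barrier in electronic energy above the separated molecules at ωB97M-V/def2-TZVP//B3LYP-D3(BJ)/def2-SVP in the gas phase of the methylcarbamoyl member lies 1.1 kcal/mol above that of the formyl member.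

Now look inside each transition state. By bond order is meant the Wiberg bond order in the IAO basis, by charge the IAO charge, at B3LYP-D3(BJ)/def2-SVP. The varied group stands on C4. The bond to ask about now is C3-C4, and beside it C1-C6 at the other end of the alkene. At the transition state of the formyl member, C1-C6 is further along than C3-C4.

How evenly do the two forming bonds change in each member? The synchronicity at the transition state of the formyl member, 0.67, is smaller than that at the transition state of the methylcarbamoyl member, 0.82.

And the reacting carbons themselves? The two members are about the same in the mean share of their change in bond order that the two forming bonds have made, the charge on C1, the charge on C3, the charge on C6 and the charge on C4, all at the transition state.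

Where along the path does the saddle point sit? The transition state is central in both members.

Where does the step end, once the new bonds are made? The reaction energy in electronic energy between the separate, relaxed molecules of the two sides at ωB97M-V/def2-TZVP//B3LYP-D3(BJ)/def2-SVP in the gas phase for the formyl member, -12.2 kcal/mol, is higher than that for the methylcarbamoyl member, -15.9 kcal/mol.

One further pair of barriers remains for you to set beside the pair we began with. The barrier in electronic energy above the separated molecules at B3LYP-D3(BJ)/def2-SVP in the gas phase for the formyl member, 15.2 kcal/mol, is lower than that for the methylcarbamoyl member, 17.2 kcal/mol.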